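`C[C:6]1=[C:1](c2cccc(Cl)c2)[CH2:8][N:9]=[N:3][CH2:7]1`

A methyl group sits on C6 and a chlorophenyl group, its chlorine meta to the point of attachment, sits on C1; these two carbons share the carbon-carbon double bond of the ring and carry no hydrogen. C8 and C7 are methylene carbons, each with two hydrogens and a bond to a ring nitrogen. The step as drawn is `C[C:6]1=[C:1](c2cccc(Cl)c2)[CH2:8][N:9]=[N:3][CH2:7]1>>C[C:6]([C:1](c1cccc(Cl)c1)=[CH2:8])=[CH2:7].[N:9]#[N:3]`. The step drawn here, read from left to right, is a retro-Diels-Alder loss of dinitrogen from a 3,6-dihydropyridazine to a diene. The reactant `C[C:6]1=[C:1](c2cccc(Cl)c2)[CH2:8][N:9]=[N:3][CH2:7]1` is one six-membered ring of four carbons and two nitrogens, with a double bond between N3 and N9. The substituents on C1 and C6 differ, so N3 and N9 are distinct atoms in the drawing. The product side holds two molecules: the open-chain diene `[CH2:7]=[C:6](C)[C:1](=[CH2:8])c1cccc(Cl)c1` and dinitrogen `[N:9]#[N:3]`. C8-N9 breaks and C7-N3 breaks, so both carbon-nitrogen bonds are gone and the ring is open. C8-C1 rises to a double bond, and C6-C7 rises to a double bond as well, which places C8 and C7 at the two ends of the diene. C1-C6 drops to a single bond, the central bond of the diene. N3-N9 rises to a triple bond. No pair of atoms is joined on the product side that was unjoined in the reactant.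
For both reaction energies the reactant side's energy is taken off the product side's: a difference between the separate, relaxed molecules of the two sides; a single level serves throughout, B3LYP-D3(BJ)/def2-SVP in the gas phase, for geometries and harmonic frequencies too; throughout this class one molecule becomes two; each species counts as an ideal gas at 1 atm, 298.15 K. A correction of -14.7 kcal/mol leads from this step's reaction energy of -28.8 kcal/mol in electronic energy to -43.5 kcal/mol in free energy. By itself the entropy term is -12.2 kcal/mol: each of the two products has translation and rotation of its own, where the one reactant had a single share; zero-point energy and thermal enthalpy make up the other -2.5 kcal/mol of the correction. Leaving the class aside and counting all 8,144 computed steps in which one molecule becomes two, none larger than 24 non-hydrogen atoms, the median of the corrections is -15.1 kcal/mol and four in five fall between -17.1 kcal/mol and -13.3 kcal/mol; for a similar step of a class not counted here: take 15.1 kcal/mol off its electronic reaction energy; margin 2.0 kcal/mol. The margin is too narrow for some kinds of splitting, though, which take off about 18 kcal/mol. For the 345 steps counted in this class alone the correction has a median of -14.8 kcal/mol and spans -15.4 kcal/mol to -14.1 kcal/mol in four cases of five; this step's own correction lies inside that range. For a further step of the class: take 14.8 kcal/mol off its electronic reaction energy to obtain the one in free energy; margin 0.7 kcal/mol, as far as that range reaches from the median; the margins told here describe the correction's spread, not the reaction energy's accuracy. On this step the coarser rule gives -43.9 kcal/mol against -43.5 kcal/mol computed: 0.4 kcal/mol apart, inside the coarser rule's margin of 2.0 kcal/mol. With the class's median instead, -28.8 kcal/mol less 14.8 kcal/mol makes -43.6 kcal/mol, 0.1 kcal/mol away from the computed -43.5 kcal/mol, inside the class's margin of 0.7 kcal/mol; on this step the class's rule is the closer of the two. B3LYP-D3(BJ)/def2-SVP puts this step's electronic reaction energy too high: on the same geometries ωB97M-V/def2-TZVP gives -34.7 kcal/mol.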